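The question: in `C[N:9]([C:8]#N)[CH2:7][OH:6]>>C[N:9]=[CH2:7].N#[C:8][OH:6]`, where O6-C8 has to be made and N9-C8 and C7-O6 have to be broken, what happens at the reacting atoms, and how is the barrier of this step corrected? Sorted by what happens to the bonds, this step stands with steps that start from one molecule, from two public data sets, recomputed at one level, in which likewise a carbon-oxygen bond forms, a carbon-nitrogen bond breaks, a carbon-oxygen bond breaks and a carbon-nitrogen single bond becomes a double bond. In the steps of one class the same bonds change and the same ones share an atom; the members have at most 10 non-hydrogen atoms.

Besides these three bonds, C7-N9 rises to a double bond. The reactant is one neutral, open-chain molecule, and N9 is its centre: this nitrogen has three single bonds, one to a methyl group, one to C8 of a cyano group and one to C7 of a hydroxymethyl group. C8 carries a triple bond to a nitrogen atom that bears no label. C7 carries two hydrogens, and O6 carries one hydrogen. The bonds that change all lie among these four labelled atoms: at the saddle point, O6, C7, N9 and C8 make up a ring of four atoms. The step yields two neutral molecules. One is the imine `[CH2:7]=[N:9]C`, whose new double bond joins C7 to N9; C7 now bears only that double bond and its two hydrogens, and N9 bears that double bond and the methyl group. The other is `N#[C:8][OH:6]`, whose new bond joins C8 to O6; the cyano group now stands on the oxygen, which bears C8 and a hydrogen.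

In this class one molecule passes through the saddle point; its barriers here are measured from the minimum at the reactant end of the path, at B3LYP-D3(BJ)/def2-SVP, on that level's own geometries and harmonic frequencies, the gas ideal at 1 atm, 298.15 K. The Gibbs free energy of activation is the electronic barrier plus the changes in zero-point energy and thermal enthalpy, plus the entropy term, which is minus the temperature times the change in entropy. -2.9 kcal/mol: that is the correction of this step, whose barrier is 76.0 kcal/mol in electronic energy and 73.1 kcal/mol in free energy. 134 steps counted for the class: a median correction of -2.9 kcal/mol, four in five between -4.4 kcal/mol and -1.5 kcal/mol; this step's correction lies inside that range. On a further step of the class take 2.9 kcal/mol off the electronic barrier and keep a margin of 1.5 kcal/mol: that held in at least four of five counted steps. Here: 76.0 kcal/mol less 2.9 kcal/mol leaves 73.1 kcal/mol, against 73.1 kcal/mol computed: 0.0 kcal/mol apart, inside the margin.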